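Look at the two molecules before you think about any energy. The first, `C[C:1]#[N+:3][O-:6]`, is a chain in which a methyl group sits on C1, C1 is joined to N3, and N3 carries O6; N3 is drawn with a positive formal charge and O6 with a negative one. The second, `CO[C:8]1=[CH:2]CCCC1=O`, is a six-membered carbon ring. Its ring alkene runs between C8 and C2. C8 bears a methoxy group and stands next to the ketone carbon, while C2 bears one hydrogen and a ring methylene group. What has to happen? The bond C1-C8 forms and the bond O6-C2 forms, and the product `CO[C@@]12C(=O)CCC[C@@H]1ON=C2C` has a new five-membered ring fused onto the old carbocycle. At the transition state the reacting atoms form a ring of five.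

How high would you put the climb from the structures alone? The forecaster reasoned that additions of this kind pass over ordinary barriers in one go. It reasoned that the methoxy group and the ketone should offset each other at the alkene. It expected the fully substituted C8 to hamper the approach of C1, so that the barrier should sit toward the top of the usual range. For the reaction energy, the forecaster argued that trading two pi bonds for two sigma bonds should release a good deal of energy, and it thought that the conjugation given up in the ring would trim the release.

Now the convention: unless something else is named, an energy here is an electronic energy at ωB97M-V/def2-TZVP on geometries from B3LYP-D3(BJ)/def2-SVP in the gas phase, and a barrier is counted from the separated molecules. The saddle point stands at a barrier in electronic energy above the separated molecules at ωB97M-V/def2-TZVP//B3LYP-D3(BJ)/def2-SVP in the gas phase that comes to 12.5 kcal/mol. On that height, the blind forecast of 15.0 kcal/mol for the barrier in electronic energy above the separated molecules at ωB97M-V/def2-TZVP//B3LYP-D3(BJ)/def2-SVP in the gas phase was 2.5 kcal/mol too high. The product side shows a -42.2 kcal/mol reaction energy in electronic energy between the separate, relaxed molecules of the two sides at ωB97M-V/def2-TZVP//B3LYP-D3(BJ)/def2-SVP in the gas phase. The blind forecast of -30.0 kcal/mol for the reaction energy in electronic energy between the separate, relaxed molecules of the two sides at ωB97M-V/def2-TZVP//B3LYP-D3(BJ)/def2-SVP in the gas phase was 12.2 kcal/mol too high.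

Is that one number the barrier? It is one of several. Zero-point energy is the vibrational energy that a molecule keeps even in its lowest vibrational state. With it you get a barrier in electronic energy with zero-point energy above the separated molecules at ωB97M-V/def2-TZVP//B3LYP-D3(BJ)/def2-SVP in the gas phase that comes to 13.3 kcal/mol. As for enthalpy, going from electronic energy to enthalpy at B3LYP-D3(BJ)/def2-SVP in the gas phase moves the barrier, counted from the separated molecules, by 0.1 kcal/mol, which counts as about the same. What about free energy? There, going from electronic energy to free energy (harmonic, 1 atm) at B3LYP-D3(BJ)/def2-SVP in the gas phase raises the barrier, counted from the separated molecules, by 13.2 kcal/mol. Treat the low modes differently, change the standard state, and you arrive at a barrier in free energy (low modes after Grimme, 1 M) above the separated molecules at ωB97M-V/def2-TZVP//B3LYP-D3(BJ)/def2-SVP in the gas phase that comes to 24.1 kcal/mol.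

Next keep the geometries and change the level: on the geometries optimised at B3LYP-D3(BJ)/def2-SVP, the saddle point's and those of the minima on both sides, the barrier in electronic energy above the separated molecules in the gas phase comes to 8.4 kcal/mol at B3LYP-D3(BJ)/def2-SVP, 13.7 kcal/mol at ωB97X-D/6-311+G(d,p), 12.6 kcal/mol at ωB97X-D/def2-SVP and 12.5 kcal/mol at ωB97M-V/def2-TZVP. Last comes the medium. For toluene, going from the gas phase to the SMD (solvation model based on density) continuum model of toluene at B3LYP-D3(BJ)/def2-SVP, in electronic energy, raises the barrier, counted from the separated molecules, by 3.2 kcal/mol. For acetonitrile, going from the gas phase to the SMD (solvation model based on density) continuum model of acetonitrile at B3LYP-D3(BJ)/def2-SVP, in electronic energy, raises the barrier, counted from the separated molecules, by 3.9 kcal/mol.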